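On seeing `Fc1ccc(-c2ccc[n:7]c2)cc1.C[C:5](=[O:3])[O:2][OH:1]>>Fc1ccc(-c2ccc[n+:7]([O-:1])c2)cc1.C[C:5]([OH:3])=[O:2]`, the first thought would be of an oxygen handed across to a ring nitrogen in one move. As drawn, from left to right, this step is an oxidation of a pyridine at nitrogen to its N-oxide by a peracid. Partner A is `Fc1ccc(-c2ccc[n:7]c2)cc1`, which bears N7, and partner B is `C[C:5](=[O:3])[O:2][OH:1]`, which bears O1, O2, O3, C5 and H1. In partner A the ring nitrogen N7 carries no hydrogen, and a fluorinated benzene ring hangs on the pyridine ring. In partner B a methyl group is joined to C5, C5 carries O3 as its carbonyl oxygen and is joined to O2, O2 is joined to O1, and O1 carries H1. Two bonds form, N7-O1 and H1-O3, and two break, O1-O2 and O1-H1.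

The forecaster pictured the lone pair of N7 attacking O1 along the axis of the O1-O2 bond. It reasoned that H1 would migrate from O1 to O3 in the same motion. The forecaster reasoned that a cyclic arrangement would let the carboxyl group deliver the oxygen and accept the proton. No charged intermediate should be needed. The forecaster argued that a weak peroxide bond and a built-in proton shuttle should keep the barrier from the complex of the two partners down. It guessed one firm value for that barrier. At the transition state the new nitrogen-oxygen bond should still be long and well short of a formed bond. The peroxide bond should be stretched from its normal length. The proton should stand roughly midway between its two oxygens. The forecaster concluded that the transition state would be central, neither clearly early nor late.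

The shape of the path comes first in the calculation: the path runs in one stage, with a single imaginary frequency of 407i cm-1 at its saddle point. The peroxide link shows an O1-O2 distance of 1.43 Å at the reactant end of the path and an O1-O2 distance of 1.88 Å at the transition state. The forecast of 1.87 Å for O1-O2 proved 0.01 Å too short, which counts as a hit. The link to nitrogen shows an N7-O1 distance of 1.29 Å at the product end of the path and an N7-O1 distance of 1.82 Å at the transition state. The forecast of 2.05 Å for N7-O1 proved 0.23 Å too long. The proton comes next, with an O1-H1 distance of 1.01 Å at the reactant end of the path and an O1-H1 distance of 1.01 Å at the transition state. O1-H1 at the transition state, 1.01 Å, is shorter than H1-O3, 1.59 Å. The proton is thus still on O1, short of the roughly midway position that the forecaster guessed.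

Now the energy of that geometry. Unless the sentence names something else, read every energy as electronic energy at ωB97M-V/def2-TZVP on geometries from B3LYP-D3(BJ)/def2-SVP in the gas phase and every barrier as measured from the complex of the two partners. What each partner pays to reach the saddle-point shape can be stated directly. The electronic distortion energy of partner A at B3LYP-D3(BJ)/def2-SVP in the gas phase, 1.3 kcal/mol, is smaller than that of partner B, 32.2 kcal/mol. Against this stands an electronic interaction energy of -21.5 kcal/mol between the two distorted partners at the transition state at B3LYP-D3(BJ)/def2-SVP in the gas phase. Counted from the separated molecules, the climb comes to a 12.1 kcal/mol barrier in electronic energy above the separated molecules at B3LYP-D3(BJ)/def2-SVP in the gas phase. Counted from the complex of the two partners, the optimised saddle point lies at a 32.1 kcal/mol barrier in electronic energy above the complex of the two partners at ωB97M-V/def2-TZVP//B3LYP-D3(BJ)/def2-SVP in the gas phase. The blind forecast of 17.0 kcal/mol for the barrier in electronic energy above the complex of the two partners at ωB97M-V/def2-TZVP//B3LYP-D3(BJ)/def2-SVP in the gas phase proved 15.1 kcal/mol too low. The step as a whole has a reaction energy of -26.3 kcal/mol in electronic energy between the minima at the two ends of the path at ωB97M-V/def2-TZVP//B3LYP-D3(BJ)/def2-SVP in the gas phase.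

Electron flow is the next question. Here charges are IAO charges and bond orders are Wiberg bond orders in the IAO basis, at B3LYP-D3(BJ)/def2-SVP. The attacking atom N7 carries -0.24 e on N7 at the reactant end of the path and -0.03 e on N7 at the transition state. The departing oxygen O2 carries -0.18 e on O2 at the reactant end of the path and -0.39 e on O2 at the transition state. For the two molecules as wholes, partner A has given up 0.43 e of charge at the transition state, and partner B has taken up 0.43 e of charge at the transition state. The frontier orbitals stand beside these charges: the gap from the HOMO of partner A to the LUMO of partner B at B3LYP-D3(BJ)/def2-SVP, 6.1 eV, is smaller than the gap from the HOMO of partner B to the LUMO of partner A at B3LYP-D3(BJ)/def2-SVP, 6.5 eV.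

How far has each bond come at the saddle point? N7-O1 stands at 37% of its change in bond order at the transition state, and O1-O2 stands at 53% of its change in bond order. H1-O3 stands at 25% of its change in bond order, and O1-H1 stands at 2% of its change in bond order. Across all of them, the four forming and breaking bonds have made 29% of their change in bond order on average. The blind forecast that the transition state would be central does not hold: the transition state is early.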